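`C[CH2:9][OH:1].COc1cccc([C:5](C(F)F)=[O:8])c1>>C[CH:9]=[O:1].COc1cccc([C@H:5](C(F)F)[OH:8])c1`

`C[CH2:9][OH:1].COc1ccccc1[C:5](C(F)F)=[O:8]>>C[CH:9]=[O:1].COc1ccccc1[C@H:5](C(F)F)[OH:8]`

Read from left to right, both reactions drawn here are of one class: each is an uncatalysed transfer of two hydrogens from an alcohol to a carbonyl group.

Both the 3-methoxyphenyl member and the 2-methoxyphenyl member start from ethanol. Its carbon C9 carries a methyl group, the hydrogen H9 and the oxygen O1, and O1 carries the hydrogen H1. The partner in each reaction is an aryl ketone: the carbonyl carbon C5 is double-bonded to O8 and also carries a difluoromethyl group and a benzene ring with a methoxy group on it. The same bond changes are drawn in both reactions. H9 passes from carbon to carbon: H9-C9 breaks and H9-C5 forms. H1 passes from oxygen to oxygen: O1-H1 breaks and H1-O8 forms. C5-O8 drops to a single bond, and C9-O1 rises to a double bond. The one difference between the members is the place of the methoxy group on the ring attached to C5. In the 2-methoxyphenyl member it stands on the ring carbon next to the one bonded to C5; in the 3-methoxyphenyl member an additional ring carbon lies between those two. In each member the methoxy group sits further off, on neither a reacting atom nor an atom next to one. Ethanol gives acetaldehyde, with C9 and O1 as its carbonyl group. Each ketone gives a secondary alcohol, in which C5 bears the former H9, the hydroxyl group of O8 and the former H1, the difluoromethyl group and the ring.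

Either member's barrier starts from the separated molecules; a gap is called only where it is larger than 1.0 kcal/mol; the level B3LYP-D3(BJ)/def2-SVP and the gas phase hold for every barrier here; both kinds of energy rest on the geometries computed at B3LYP-D3(BJ)/def2-SVP, and the harmonic frequencies are computed there too; a zero-point-corrected energy holds the electronic energy and the zero-point energy of the harmonic vibrations.

The 3-methoxyphenyl member comes to a barrier of 18.8 kcal/mol in electronic energy, the 2-methoxyphenyl member to one of 15.9 kcal/mol; the gap is 2.9 kcal/mol, and the lower barrier is the 2-methoxyphenyl member's.

The barriers in the zero-point-corrected energy are 15.4 kcal/mol for the 3-methoxyphenyl member and 12.5 kcal/mol for the 2-methoxyphenyl member: the 2-methoxyphenyl member has the lower one, by 2.9 kcal/mol.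

Going from electronic energy to the zero-point-corrected energy, the barrier of the 3-methoxyphenyl member moves by -3.4 kcal/mol, that of the 2-methoxyphenyl member by -3.4 kcal/mol; the gap, the 2-methoxyphenyl member's barrier less the 3-methoxyphenyl member's, stays at -2.9 kcal/mol: no move, to the tenth.

Among 250 counted pairs that 226 reactions of the class form, the sizes of the moves have these medians: 2.5 kcal/mol for a barrier, 0.2 kcal/mol for a gap; for eight of ten gaps the move is 0.3 kcal/mol or less; counted over the 136 pairs whose gap is called in electronic energy: the same order in the zero-point-corrected energy in 118, the other order in none, too close to call in 18; this pair is among those counted.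

For a further pair of this class, the gap in the zero-point-corrected energy is usually found within 0.3 kcal/mol of the gap in electronic energy; against a gap's 0.2 kcal/mol, a barrier's own median move is 2.5 kcal/mol: twice as much or more; the 0.3 kcal/mol comes from the spread of the gaps' moves and holds nothing of the error of the harmonic treatment.

This pair's gap moves by 0.0 kcal/mol, within the 0.3 kcal/mol that eight of ten keep; and the order stands: the lower barrier is the 2-methoxyphenyl member's in electronic energy and in the zero-point-corrected energy.

How often such an estimate holds was counted on some computed cases of the class; for further cases it may hold less often.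

The electronic barriers are better taken from ωB97M-V/def2-TZVP, which on the same geometries gives 27.7 kcal/mol for the 3-methoxyphenyl member and 24.6 kcal/mol for the 2-methoxyphenyl member.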